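The structures of `CC[CH:6]=[C:8]=O.COC(=O)OC[CH:4]=[O:2]>>CC[C@@H:6]1[C:8](=O)[O:2][C@@H:4]1COC(=O)OC` carry an ethyl group on C6 and, on C4, a methylene that links C4 to a methyl carbonate. The step drawn here, read from left to right, is a [2+2] cycloaddition of a ketene with a carbonyl compound to a beta-lactone.

The ketene, `CC[CH:6]=[C:8]=O`, is a chain of C6, C8 and a terminal oxygen, with a double bond on each side of C8. C6 bears the ethyl group and one hydrogen; C8 bears no hydrogen and nothing besides its two double-bonded partners. The carbonyl compound, `COC(=O)OC[CH:4]=[O:2]`, is an aldehyde: C4 is the aldehyde carbon, double-bonded to O2, and it bears one hydrogen and the methylene. That methylene is bonded to an oxygen of the carbonate, whose carbonyl carbon also holds an oxygen carrying a methyl group and a doubly bonded oxygen. None of these carbonate atoms carries a label, and no bond of that group changes between the two sides of the drawing. The ethyl group is likewise unchanged, and the terminal oxygen stays double-bonded to C8.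

Two bonds form: C6-C4 joins the ketene's ethyl-bearing carbon to the aldehyde carbon, and C8-O2 joins the ketene's central carbon to the aldehyde oxygen. C6-C8 drops to a single bond, and C4-O2 drops to a single bond. The product, `CC[C@@H:6]1[C:8](=O)[O:2][C@@H:4]1COC(=O)OC`, holds a new four-membered ring of C6, C8, O2 and C4. In it C6 bears the ethyl group and its hydrogen, C8 is a carbonyl carbon, and C4 bears its hydrogen and the methylene of the carbonate arm; C4 and C6 are each drawn with a defined configuration.

Both barriers count from the separated molecules, at B3LYP-D3(BJ)/def2-SVP in the gas phase, with geometries and harmonic frequencies of that level; in this class two molecules meet at the saddle point. Vibrations keep half a quantum each even at absolute zero: the zero-point energy; its change on the way to the saddle point goes into the barrier. In electronic energy 18.1 kcal/mol, with zero-point energy 19.9 kcal/mol: this reaction's correction comes to +1.8 kcal/mol. 380 reactions of the class are counted: their median correction is +1.6 kcal/mol, and four of five run from +1.2 kcal/mol to +1.9 kcal/mol. Among these reactions a correction of +1.6 kcal/mol brought the electronic barrier to the one with zero-point energy, within a margin of 0.4 kcal/mol, in at least four cases in five. Here: 18.1 kcal/mol plus 1.6 kcal/mol makes 19.7 kcal/mol, against 19.9 kcal/mol computed: 0.2 kcal/mol apart, inside the margin.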